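Bonds to make and break in `C[C:3](=O)[O:8]/[C:1](C)=[CH:7]\[C:9](c1cccc([N+](=O)[O-])c1)=[O:5]>>C[C:3](=O)[O:5]/[C:9](c1cccc([N+](=O)[O-])c1)=[CH:7]\[C:1](C)=[O:8]`: O5-C3 has to form and O8-C3 has to break. The step drawn here, read from left to right, is a 1,5-shift of an acyl group between the two oxygens of an enol ester of a 1,3-dicarbonyl compound.

Start with the reactant. The acetyl group stands on O8: C3 carries a methyl group and a doubly bonded oxygen, and its single bond to O8 ties it to the rest of the molecule. O8 is also bonded to C1, which bears a methyl group and a double bond to C7. C7 carries one hydrogen and links C1 to C9. C9 is a ketone carbon, with a double bond to O5 and a phenyl ring that has a nitro group meta to C9. O8, C1, C7, C9 and O5 make a chain of five atoms, with C3 attached at the O8 end. The two ends of that chain differ: C1 has the methyl group and C9 has the ring, so the product is a different compound from the reactant. All the atoms of the chain are uncharged as drawn; the only formal charges are in the nitro group.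

In the product the acetyl group stands on O5, with its methyl group and its own doubly bonded oxygen unchanged at C3. C9 is now an enol ester carbon: C9-C7 rises to a double bond and O5-C9 drops to a single bond. C1 is now a methyl ketone carbon: C1-O8 rises to a double bond and C7-C1 drops to a single bond. C7 keeps its hydrogen, and C9 keeps the nitrophenyl ring.

Counted from the reactant at its lowest located minimum: electronic energies, gas phase, geometries from B3LYP-D3(BJ)/def2-SVP throughout. This step's barrier is 16.2 kcal/mol at M06-2X/def2-TZVP and 14.1 kcal/mol at ωB97M-V/def2-TZVP: it moves by -2.1 kcal/mol. In its class, 160 steps computed alike, the same change comes to -2.1 kcal/mol in the median and to between -2.6 kcal/mol and -1.7 kcal/mol in eight of ten: this step lies inside that span. In eight of ten or more of these steps the class's median, added to the barrier at M06-2X/def2-TZVP, gave the barrier at ωB97M-V/def2-TZVP to within 0.5 kcal/mol: on a next step of the class computed alike allow for that much. For this step the sum is 14.1 kcal/mol and the barrier at ωB97M-V/def2-TZVP 14.1 kcal/mol: 0.0 kcal/mol apart, within the allowance.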